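Let us start with what is drawn on the board, `CNC(=O)[C@@H:2]([C:6]#[CH:7])[O:1][CH:5]=[CH2:3]`. C2 carries three groups: the carbonyl carbon of a secondary amide, the alkyne carbon C6, and the ether oxygen O1. O1 is bonded on its other side to C5 of a vinyl group whose end is the methylene C3. The alkyne ends at C7, which bears a hydrogen. On the way to `CNC(=O)[CH:2]=[C:6]=[CH:7][CH2:3][CH:5]=[O:1]`, C3-C7 forms and O1-C2 breaks. In the same step C5-O1 rises to a double bond, C2-C6 rises to a double bond, C3-C5 drops to a single bond, and C6-C7 drops to a double bond. We end with an allene next to the amide and an aldehyde at C5. The reacting atoms form a ring of six atoms at the transition state.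

What would one say without a computer? The forecaster reasoned that the linear alkyne would have to bend toward the new bond, and it thought that this should cost more than in the plain allyl case. The forecaster argued that the amide carbonyl on the propargylic carbon would ease the departure of oxygen. For the energy of reaction, the forecaster expected the new carbonyl group to be the driving force. It reasoned that conjugation of the new double bond with the amide should help the product, and that the cumulated double bonds would take some of that back.

Now we need an energy scale: what follows is electronic energy at ωB97M-V/def2-TZVP on geometries from B3LYP-D3(BJ)/def2-SVP in the gas phase wherever nothing else is named, with each barrier counted from the reactant at its lowest located minimum. For this saddle point the calculation gives a barrier of 33.7 kcal/mol in electronic energy above the reactant at its lowest located minimum at ωB97M-V/def2-TZVP//B3LYP-D3(BJ)/def2-SVP in the gas phase. On the height of the climb, the blind forecast of 30.0 kcal/mol for the barrier in electronic energy above the reactant at its lowest located minimum at ωB97M-V/def2-TZVP//B3LYP-D3(BJ)/def2-SVP in the gas phase came out 3.7 kcal/mol too low. The blind forecast of -16.0 kcal/mol for the reaction energy in electronic energy between the separate, relaxed molecules of the two sides at ωB97M-V/def2-TZVP//B3LYP-D3(BJ)/def2-SVP in the gas phase came out 10.2 kcal/mol too high.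

Next we keep the geometries and change the level: the barrier in electronic energy above the reactant at its lowest located minimum in the gas phase, always with the saddle point and the minima on both sides as optimised at B3LYP-D3(BJ)/def2-SVP, comes to 27.1 kcal/mol at B3LYP-D3(BJ)/def2-SVP, 33.8 kcal/mol at M06-2X/6-31G(d), 29.4 kcal/mol at PBE0-D3(BJ)/def2-SVP, 32.5 kcal/mol at ωB97X-D/6-311+G(d,p) and 33.7 kcal/mol at ωB97M-V/def2-TZVP. Set against the geometry's own level, going from B3LYP-D3(BJ)/def2-SVP to PBE0-D3(BJ)/def2-SVP//B3LYP-D3(BJ)/def2-SVP, in electronic energy in the gas phase, raises the barrier, counted from the reactant at its lowest located minimum, by 2.4 kcal/mol. Likewise, going from B3LYP-D3(BJ)/def2-SVP to ωB97X-D/6-311+G(d,p)//B3LYP-D3(BJ)/def2-SVP, in electronic energy in the gas phase, raises the barrier, counted from the reactant at its lowest located minimum, by 5.4 kcal/mol. And finally, going from B3LYP-D3(BJ)/def2-SVP to M06-2X/6-31G(d)//B3LYP-D3(BJ)/def2-SVP, in electronic energy in the gas phase, raises the barrier, counted from the reactant at its lowest located minimum, by 6.7 kcal/mol.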